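`FC(F)(F)[C:6]([CH:1]=[C:9]=[O:5])=[O:8].C[C:10](c1cccc(Cl)c1)=[O:7]`

The bonds to be made are O8-C10 and C9-O7, and the reaction as drawn is `FC(F)(F)[C:6]([CH:1]=[C:9]=[O:5])=[O:8].C[C:10](c1cccc(Cl)c1)=[O:7]>>C[C@@:10]1(c2cccc(Cl)c2)[O:8][C:6](C(F)(F)F)=[CH:1][C:9](=[O:5])[O:7]1`.

The step drawn here, read from left to right, is a [4+2] cycloaddition of an alpha-oxoketene with a carbonyl compound to a 1,3-dioxin-4-one.

What does each partner bring to these bonds? The alpha-oxoketene brings its ketone oxygen O8 and its ketene carbon C9, the two ends of the chain O8, C6, C1, C9. The other partner is meta-chloroacetophenone, an aryl methyl ketone, and it brings both atoms of its carbonyl group, C10 and O7.

What do the two new bonds close? They join the two chains into one ring of six atoms, running C10, O8, C6, C1, C9, O7 and back to C10. Two molecules on the left are one molecule on the right, and O5 stands outside the ring as the carbonyl oxygen on C9.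

Which bonds are gone? No single bond is lost, and the bonds of the drawing change in order alone. C10-O7, O8-C6 and C1-C9 each drop to a single bond, while C6-C1 rises to a double bond. The carbonyl group of the ketone is gone, and so are the ketone group and the ketene unit of the other partner.

What sits at the reacting atoms? C10 bears the methyl group and the meta-chlorophenyl group, and it becomes a ketal carbon, drawn as a stereocentre of one defined configuration. The trifluoromethyl group stands on C6, and C1 bears one hydrogen.

The geometries, the harmonic frequencies and the energies all come from one level, B3LYP-D3(BJ)/def2-SVP in the gas phase; a reaction energy here is the product side's energy less the reactant side's, taken between the separate, relaxed molecules of the two sides; the class is one in which two molecules become one. For this step the calculation gives a reaction energy of -28.9 kcal/mol in electronic energy and of -24.7 kcal/mol with zero-point energy: its correction is +4.2 kcal/mol. Every vibration keeps some energy even at absolute zero, its zero-point energy; two molecules end as one, so free motion has turned into further vibrations, and the product side holds more zero-point energy. Class aside, over 22,029 computed steps in which two molecules become one, none larger than 28 non-hydrogen atoms, +4.5 kcal/mol is the median correction, and from +3.4 kcal/mol to +5.6 kcal/mol lie four in five; a step of an unknown class can go by this: add 4.5 kcal/mol to its electronic reaction energy, give or take 1.1 kcal/mol. That count is mostly of cycloadditions, though, and a whole class of any kind can lie outside its margin. For the 473 steps counted in this class alone the correction has a median of +5.1 kcal/mol and spans +4.4 kcal/mol to +6.4 kcal/mol in four cases of five; the step told here stands under that range. On a further step of the class the estimate of the reaction energy with zero-point energy is its electronic reaction energy plus 5.1 kcal/mol, give or take 1.3 kcal/mol, that range's farthest reach from its median; such a margin covers the correction alone and says nothing of how accurate either reaction energy is. For this step the count of molecules alone leads to -24.4 kcal/mol, the calculation to -24.7 kcal/mol: a gap of 0.3 kcal/mol, inside the count's margin of 1.1 kcal/mol. With the class's median instead, -28.9 kcal/mol plus 5.1 kcal/mol makes -23.8 kcal/mol, 0.9 kcal/mol away from the computed -24.7 kcal/mol, inside the class's margin of 1.3 kcal/mol; on this step the rule by the count of molecules is the closer of the two; since the class's margin is the longer side of the class's range, a step beyond the end nearer the median can still lie inside that margin.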